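`C/[C:2](=[N:3]\O)[NH:6][C:7](N)=O`

What does it take to make C7-N3 and break N6-C7? Read the reaction as drawn: `C/[C:2](=[N:3]\O)[NH:6][C:7](N)=O>>[H]/[N:6]=[C:2](\C)[N:3](O)[C:7](N)=O`. The class of this step gathers steps that start from one molecule, drawn from two public data sets and recomputed alike, in each of which, as here, a carbon-nitrogen bond forms, a carbon-nitrogen bond breaks, a carbon-nitrogen single bond becomes a double bond and a carbon-nitrogen double bond becomes a single bond. Of a structure only the changing bonds, and which of them have an atom in common, decide on membership; 9 non-hydrogen atoms is the largest member's size. Start at C2 of the reactant: it carries a methyl group, a double bond to N3 and a single bond to N6. N3 bears a hydroxyl group. What does N6 carry? One hydrogen and C7, and C7 is the carbon of a carbonyl group that also holds an amino group, a urea unit with N6 as one of its nitrogens. The molecule is an open chain, with no ring as drawn. Where does C7 go? It leaves N6 and lands on N3: N6-C7 breaks and C7-N3 forms. C2 is the link between those two nitrogens, and there the double bond changes place: N6-C2 rises to a double bond and C2-N3 drops to a single bond. At the saddle point the reacting atoms C2, N3, C7 and N6 form a ring of four atoms. What is new in the product? N3 now bears C7 beside its hydroxyl group and C2, all by single bonds, and N6 has one hydrogen and its double bond to C2. The geometries come from B3LYP-D3(BJ)/def2-SVP; the barriers, electronic energies in the gas phase, count from the minimum at the reactant end of the path. 54.6 kcal/mol at B3LYP-D3(BJ)/def2-SVP, 53.5 kcal/mol at ωB97M-V/def2-TZVP: this step's barrier moves by -1.1 kcal/mol between the two. Eight of ten of the 83 steps of its class computed alike show a move between -2.2 kcal/mol and +4.5 kcal/mol, with a median of -0.6 kcal/mol: this step lies inside that span. The class's median move, -0.6 kcal/mol, is smaller than the allowance, so it is the allowance that counts; for a next step computed alike expect the barrier at ωB97M-V/def2-TZVP within 5.1 kcal/mol of its barrier at B3LYP-D3(BJ)/def2-SVP plus the class's median: eight of ten or more of the counted steps lay inside. Taken as it is, this step's barrier at B3LYP-D3(BJ)/def2-SVP misses the one at ωB97M-V/def2-TZVP by 1.1 kcal/mol; the sum with the median, 54.0 kcal/mol, is 0.5 kcal/mol off, within the allowance. The 83 steps counted include this step.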